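Question: in the one-step reaction `[H]/N=[C:8](/C)[NH2:5].N/[CH:9]=[CH:1]/O>>[H]/N=[C:8](/C)[CH:1](O)[CH:9](N)[NH2:5]`, which bonds change between which atoms, and what barrier does the calculation give for the step?

In one molecule, the carbon C8 carries a methyl group, an imino group and the amino nitrogen N5. The other molecule has the double bond C1-C9, with a hydroxyl group and one hydrogen on C1, and an amino group and one hydrogen on C9.

What changes in this step is this: a carbon-carbon bond forms, a carbon-nitrogen bond forms, a carbon-nitrogen bond breaks and a carbon-carbon double bond becomes a single bond; the class of this step holds steps that start from two molecules, taken from a public data set and computed anew, that share one pattern of such changes with it. Of a structure only the changing bonds, and which of them have an atom in common, decide on membership; 10 non-hydrogen atoms is the largest member's size.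

Between the labelled atoms, the answer is as follows. C8-C1 forms, joining the methyl-bearing carbon of one molecule to the hydroxyl-bearing carbon of the other. N5-C9 forms, joining the amino nitrogen of that same molecule to the amino-bearing carbon. In the same step C8-N5 breaks and C1-C9 drops to a single bond. At the saddle point the reacting atoms C8, C1, C9 and N5 form a ring of four atoms. In the product, C8 bears C1 in place of N5, C1 bears C8, C9, the hydroxyl group and one hydrogen, and C9 bears two amino groups and one hydrogen.

In this class two molecules meet at the saddle point; level, geometries and harmonic frequencies: B3LYP-D3(BJ)/def2-SVP, gas phase; both barriers count from the separated molecules. The energy that vibrations keep at absolute zero, the zero-point energy, differs between starting point and saddle point: that difference is added to the electronic barrier. The electronic barrier of this step, 49.6 kcal/mol, becomes 51.0 kcal/mol with zero-point energy: the correction amounts to +1.4 kcal/mol. Among 210 steps of this class the correction runs from +0.3 kcal/mol to +1.9 kcal/mol in four cases of five, with +1.1 kcal/mol as its median; the step told here lies inside that range. For a further step of the class: its electronic barrier plus 1.1 kcal/mol, margin 0.8 kcal/mol: enough in at least four of five counted steps. Checked on this step itself: 50.7 kcal/mol from the rule, 51.0 kcal/mol from the calculation, a distance of 0.3 kcal/mol, inside the margin.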